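Question: for the reaction `CC(C)[CH2:3][OH:7].O=[C:8]=[NH:4]>>CC(C)[CH:3]=[O:7].O=[CH:8][NH2:4]`, what did a forecast made from the structures alone say about the barrier, about two bond lengths and about the look of the transition state, and what does the calculation give for each?

The forecaster could see the two reactants, `CC(C)[CH2:3][OH:7]` and `O=[C:8]=[NH:4]`, the two products, `CC(C)[CH:3]=[O:7]` and `O=[CH:8][NH2:4]`, and which bonds change. It could see nothing of the calculated geometry, of the bond orders or of the energies.

The drawn structures say this. In the reactants H3 is bonded to C3 and H7 to O7, both in the alcohol. In the products the former H3 is bonded to C8 and the former H7 to N4, both in the amide. C3-H3 breaks and O7-H7 breaks. C8-H3 forms and N4-H7 forms. C3-O7 rises to a double bond, and N4-C8 drops to a single bond. The six reacting atoms form a ring of six at the transition state.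

From here the forecaster reasoned about the two partners. It pictured H3 as a hydride-like unit and H7 as a proton-like unit. The forecaster thought that C8 would take up H3 readily, since it judged a carbon between two electronegative atoms to be strongly electrophilic. It reasoned that N4 would be a good acceptor for H7, so that the two transfers should be well matched. The forecaster argued that the isopropyl group would steady a developing positive charge at C3 and would take something off the barrier. Even so, it expected the barrier to stay high, because no catalyst would polarise either partner and because charge separation would be only partly developed in the ring. On the energy balance, the forecaster assumed that oxidising the alcohol would cost roughly what saturating the carbon-nitrogen double bond would give back. It concluded that the two sides should lie close in energy, so that the transition state should be central. Both hydrogens were expected to sit roughly in the middle between their old and new partners, and the forecaster inferred its two bond lengths from that.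

The energies are electronic energies at B3LYP-D3/TZVP in the gas phase, each side as the set optimised it, each molecule on its own: the energies and the saddle point come from the RGD1 data set, which assigned the saddle point to this reaction with a trained classifier and reports no path followed from it at a DFT level. Ours are the bond orders (Wiberg, IAO basis) and the IAO charges, at B3LYP-D3(BJ)/def2-SVP on the set's geometries.

The geometry comes next, and the carbon-to-carbon hydrogen opens it. The optimised saddle point has C8-H3 at 1.40 Å at the transition state and C3-H3 at 1.31 Å. The forecast of 1.40 Å for C8-H3 is exactly the calculated value and counts as a hit. The other hydrogen sits between the two heteroatoms, with O7-H7 at 1.22 Å and N4-H7 at 1.25 Å. About that oxygen-bound hydrogen: the forecast of 1.22 Å for O7-H7 is exactly the calculated value and counts as a hit.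

How far has each bond come? For the pair on H3, C3-H3 has made 45% of its change in bond order, and C8-H3 has made 44% of its change in bond order. For the pair on H7, O7-H7 has made 53% of its change in bond order, and N4-H7 has made 52% of its change in bond order. Over the whole set, the four forming and breaking bonds have made 48% of their change in bond order on average. The two bonds that only change their order show a C3-O7 bond order of 1.27 and an N4-C8 bond order of 1.57. As to where the saddle point lies between the two sides, the blind forecast that the transition state would be central holds: the saddle point is central.

Now the energies. Between reactants and products the calculation finds a -2.2 kcal/mol reaction energy. The back reaction has a reverse barrier above the separate products that comes to 34.7 kcal/mol. In the forward direction the saddle point stands for a barrier of 32.6 kcal/mol above the separate reactants. The blind forecast of 33.0 kcal/mol for the barrier lies 0.4 kcal/mol over the calculated value and counts as a hit.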